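`COC(=O)[C:6](C(C)=O)=[N+:5]=[N-:4].CCOC[C:7]#[CH:9]`

Two bonds have to be made in this step, C6-C7 and N4-C9, and none has to be broken outright: `COC(=O)[C:6](C(C)=O)=[N+:5]=[N-:4].CCOC[C:7]#[CH:9]>>CCOC[C:7]1=[CH:9][N:4]=[N:5][C@@:6]1(C(C)=O)C(=O)OC`. As drawn, from left to right, this step is a 1,3-dipolar cycloaddition of a diazo compound to an alkyne. The diazo compound `COC(=O)[C:6](=[N+:5]=[N-:4])C(C)=O` carries its diazo group on C6, the carbon that also bears an acetyl group and a methyl ester group. The chain of three atoms C6, N5 and N4 is drawn with two double bonds and with formal charges, plus on N5 and minus on N4. The alkyne `[CH:9]#[C:7]COCC` has a terminal carbon, C9, bearing one hydrogen, and an internal carbon, C7, bearing the ethoxymethyl group. C6 has to bond to the internal alkyne carbon, and N4 to the terminal one. In the product `CCOC[C:7]1=[CH:9][N:4]=[N:5][C@@:6]1(C(C)=O)C(=O)OC` the atoms C6, N5, N4, C9 and C7 make up a ring of five atoms, the formal charges are gone, and C6 has four single bonds. C6-N5 drops to a single bond. C7-C9 goes from a triple bond to a double bond. N5-N4 is drawn as a double bond on both sides.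

What the drawings leave open is the energy along the path and the place of its transition state. What follows is electronic energy at B3LYP-D3(BJ)/def2-SVP in the gas phase, with each barrier counted from the complex of the two partners, wherever nothing else is named. The bond orders are of Wiberg's kind, in the IAO basis and the charges are IAO charges. The atoms to look at are C6 with C7, and N4 with C9. 26% of the way along the stretch of the path in which the bonds change, the electronic energy at B3LYP-D3(BJ)/def2-SVP in the gas phase lies 20.9 kcal/mol above the complex of the two partners; C6-C7 measures 2.42 Å (bond order 0.16), N4-C9 measures 2.22 Å (0.23). Where does the transition state lie? The transition state is reached at 37% of the stretch of the path in which the bonds change. Judged by how far the bond changes have come at the transition state, 30% on average (under 40% early, over 60% late), the transition state is early; the per cent of the stretch says where it lies on the way, which is another measure. How high does the transition state stand? The calculation gives a 22.5 kcal/mol barrier in electronic energy above the complex of the two partners at B3LYP-D3(BJ)/def2-SVP in the gas phase. Beside it stands a 25.7 kcal/mol barrier in electronic energy above the complex of the two partners at ωB97M-V/def2-TZVP//B3LYP-D3(BJ)/def2-SVP in the gas phase. The path runs in one stage. The same two pairs of atoms, C6 with C7 and N4 with C9, are then looked at once more. 97% of the way along the stretch of the path in which the bonds change, the electronic energy at B3LYP-D3(BJ)/def2-SVP in the gas phase lies 22.2 kcal/mol below the complex of the two partners; C6-C7 measures 1.64 Å (bond order 0.90), N4-C9 measures 1.49 Å (1.06). From the point at 97% of that stretch the energy has 13.7 kcal/mol yet to fall to the minimum at the product end of the path. The step has a reaction energy that comes to -35.9 kcal/mol in electronic energy between the minima at the two ends of the path at B3LYP-D3(BJ)/def2-SVP in the gas phase.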